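We start at the board with the drawing: `COC(=O)[c:10]1[n:3][n:9][cH:5][n:1][n:8]1.c1ccc([C:2]#[CH:11])nc1>>COC(=O)[C@:10]12[N:3]=[N:9][C@H:5]([N:1]=[N:8]1)[CH:11]=[C:2]2c1ccccn1`. On the left, the six-membered ring holds four nitrogens and two carbons. The ester group sits on C10, C5 carries a hydrogen, and these two carbons stand opposite each other across the ring. In the second molecule the pyridine ring sits on C2, and C11, at the other end of the triple bond, carries a hydrogen. Reading across the arrow, C10 meets the carbon with the pyridine ring and C5 meets the carbon with the hydrogen: C10-C2 and C5-C11 are the two bonds that form. On the right we see N3-N9 and N8-N1 drawn as double bonds, and C2-C11 drawn as a double bond as well. As drawn, from left to right, this step is a Diels-Alder reaction of an azine with an alkyne.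

We take the saddle point and the minima on both sides as optimised at B3LYP-D3(BJ)/def2-SVP in the gas phase; every other level we discuss is a single point on those structures. How high is the barrier on these structures? What does each of the other levels give for this one saddle point, and how far apart do the numbers stand?

Unless something else is named, an energy here is an electronic energy at B3LYP-D3(BJ)/def2-SVP in the gas phase and a barrier is counted from the separated molecules. The calculation gives a 7.5 kcal/mol barrier above the separated molecules, in electronic energy at B3LYP-D3(BJ)/def2-SVP in the gas phase. We now keep the structures and take the other levels one at a time. The saddle point carries an 18.1 kcal/mol barrier above the separated molecules, in electronic energy at B3LYP/6-31G(d)//B3LYP-D3(BJ)/def2-SVP in the gas phase. Next on the board it carries a 19.8 kcal/mol barrier above the separated molecules, in electronic energy at B3LYP/def2-SVP//B3LYP-D3(BJ)/def2-SVP in the gas phase. We then write down an 11.0 kcal/mol barrier above the separated molecules, in electronic energy at B3LYP-D3(BJ)/def2-TZVP//B3LYP-D3(BJ)/def2-SVP in the gas phase. The last entry in this column is a 12.4 kcal/mol barrier above the separated molecules, in electronic energy at ωB97X-D/def2-SVP//B3LYP-D3(BJ)/def2-SVP in the gas phase.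

Now the other end of the step: what separates the two starting molecules from the product? We begin with a -45.9 kcal/mol reaction energy between the separate, relaxed molecules of the two sides, in electronic energy at B3LYP-D3(BJ)/def2-SVP in the gas phase. Beside it we put a -36.7 kcal/mol reaction energy between the separate, relaxed molecules of the two sides, in electronic energy at B3LYP/6-31G(d)//B3LYP-D3(BJ)/def2-SVP in the gas phase. The next line holds a -34.9 kcal/mol reaction energy between the separate, relaxed molecules of the two sides, in electronic energy at B3LYP/def2-SVP//B3LYP-D3(BJ)/def2-SVP in the gas phase. Below that stands a -39.8 kcal/mol reaction energy between the separate, relaxed molecules of the two sides, in electronic energy at B3LYP-D3(BJ)/def2-TZVP//B3LYP-D3(BJ)/def2-SVP in the gas phase. The column closes with a -47.5 kcal/mol reaction energy between the separate, relaxed molecules of the two sides, in electronic energy at ωB97X-D/def2-SVP//B3LYP-D3(BJ)/def2-SVP in the gas phase.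

Back to the saddle point, and to the distance of each level from the barrier at the geometry's own level. Taking the levels in the same order as before, going from B3LYP-D3(BJ)/def2-SVP to B3LYP/6-31G(d)//B3LYP-D3(BJ)/def2-SVP, in electronic energy in the gas phase, raises the barrier, counted from the separated molecules, by 10.6 kcal/mol. Next, going from B3LYP-D3(BJ)/def2-SVP to B3LYP/def2-SVP//B3LYP-D3(BJ)/def2-SVP, in electronic energy in the gas phase, raises the barrier, counted from the separated molecules, by 12.3 kcal/mol. Then, going from B3LYP-D3(BJ)/def2-SVP to B3LYP-D3(BJ)/def2-TZVP//B3LYP-D3(BJ)/def2-SVP, in electronic energy in the gas phase, raises the barrier, counted from the separated molecules, by 3.5 kcal/mol. Finally, going from B3LYP-D3(BJ)/def2-SVP to ωB97X-D/def2-SVP//B3LYP-D3(BJ)/def2-SVP, in electronic energy in the gas phase, raises the barrier, counted from the separated molecules, by 4.9 kcal/mol.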